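`[N-:5]=[N+:4]=[O:2].COC(=O)O[CH:1]=[CH2:6]>>COC(=O)O[C@H:1]1[N:5]=[N:4][O:2][CH2:6]1`

`[N-:5]=[N+:4]=[O:2].CC(C)(C)[CH:1]=[CH2:6]>>CC(C)(C)[C@H:1]1[N:5]=[N:4][O:2][CH2:6]1`

The pair shown is made of two reactions of a single class: each time, from left to right as drawn, a 1,3-dipolar cycloaddition of nitrous oxide to an alkene.

Same in both reactions: the left-hand side is nitrous oxide, the atom chain N5, N4, O2 with a formal minus on N5 and a formal plus on N4, plus an alkene whose double bond joins C1 to C6. The right-hand side is a single molecule, a five-membered ring that runs C1, N5, N4, O2, C6 and closes back on C1. Two new bonds tie the partners into that ring: O2-C6 forms and N5-C1 forms. C6-C1 drops to a single bond, and O2-N4 drops to a single bond. Both formal charges are gone on the right. No atom pair loses its bond entirely.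

The one thing changed is the group on C1. In the methoxycarbonyloxy member, C1 carries an oxygen that leads on to a carbonyl carbon and then a methoxy end; in the tert-butyl member, C1 carries a carbon bearing three methyl groups. Either way the group sits directly on an atom whose bonds change: on the left on the alkene carbon C1, on the right on the ring carbon C1, which is bonded to N5 and C6.

The structures of reactants and products were optimised once, in the gas phase, and both media use them; which member has the lower, that is the more negative, reaction energy is said only for differences above 1.0 kcal/mol; neither the kind of energy nor the level changes: each number is an electronic reaction energy at B3LYP-D3(BJ)/def2-SVP; right-hand side less left-hand side, taken between the separate, relaxed molecules of the two sides: that is either member's reaction energy.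

In the gas phase, -5.4 kcal/mol is computed as the reaction energy of the methoxycarbonyloxy member, -9.3 kcal/mol as that of the tert-butyl member; the tert-butyl member's reaction energy is the lower of the two, by 3.9 kcal/mol.

The methoxycarbonyloxy member has a reaction energy of -6.6 kcal/mol in a conductor-like polarizable continuum model of toluene, the tert-butyl member one of -10.7 kcal/mol: a difference of 4.1 kcal/mol, and the tert-butyl member lies lower.

The difference, the tert-butyl member's reaction energy less the methoxycarbonyloxy member's, is what a formal exchange would cost or give: the tert-butyl member's reaction forwards together with the methoxycarbonyloxy member's backwards.

The methoxycarbonyloxy member's reaction energy shifts by -1.2 kcal/mol between the gas phase and the conductor-like model of toluene; the tert-butyl member's shifts by -1.4 kcal/mol: the difference goes from -3.9 kcal/mol to -4.1 kcal/mol, a change of 0.2 kcal/mol.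

For this class the count runs over 242 pairs, which draw on 211 reactions: one reaction energy shifts by 1.0 kcal/mol and a pair's difference by 0.3 kcal/mol (median sizes); in eight pairs out of ten the difference changes by 0.6 kcal/mol at most; 177 pairs can be ranked in the gas phase, and in the conductor-like model of toluene the ranking is unchanged in 166, reversed in none and lost, as too close, in 11; this pair is one of the pairs counted for the class.

In the case of one more pair from this class, carry the difference in the gas phase over unchanged; eight times out of ten the difference in the conductor-like model of toluene lies within 0.6 kcal/mol of that; the ranking is kept in 166 of 177 ranked pairs; a difference changes by 0.3 kcal/mol in the median, a reaction energy on its own shifts by 1.0 kcal/mol: at least twice as much; whether the continuum model is right in itself, these counts do not say.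

In this pair the difference changes by 0.2 kcal/mol, within the rule's 0.6 kcal/mol; the ranking is the same both times: the tert-butyl member lies lower in the gas phase and in the conductor-like model of toluene.

How often such an estimate holds was counted on some computed cases of the class; for further cases it may hold less often.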